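For the step `n1c(c(C)cc(O)n1)-c1ccc(cc1)-[c:9]1[n:5][n:11][c:4]([cH:3][c:10]1C)[O:8][CH2:6][CH:13]=[CH2:12]>>c1c(ccc(-c2c(cc(O)nn2)C)c1)[C:9]1=[C:10](C)[C@@H:3]([C:4]([N:11]=[N:5]1)=[O:8])[CH2:12][CH:13]=[CH2:6]`, how large is the barrier, and how long are C12-C3 and C6-O8 at the transition state?

The forecaster reasoned that the allyl group would move from O8 to C3 in a single shift. The drawing shows a Claisen rearrangement of an allyl aryl ether. In the reactant, O8 joins C4 of the ring to the allyl group, and C12 is the far carbon of that group. C3 carries a hydrogen and stands between C4 and C10, and C10 bears a methyl group. C9 bears the aryl substituent. Between the two drawn sides, C12-C3 forms and C6-O8 breaks. O8-C4 becomes double, C13-C6 turns into a double bond, and C12-C13 drops to a single bond. In the product, N5 and N11 are doubly bonded and C4 is a carbonyl carbon.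

The forecaster reasoned that the product would lie distinctly uphill, more so than for an allyl phenyl ether. It reasoned that the cyclic azo unit would be poor compensation for the lost aromatic stabilisation. The forecaster thought that the electron-poor ring would make C3 a less nucleophilic terminus, while it thought that the oxygen would depart more readily. It judged that the distant aryl substituent would have little effect. The forecaster concluded that the more uphill outcome should put the barrier slightly above that of the parent aryl ether in the gas phase.

For the geometry, the forecaster pictured a dissociative transition state in which bond breaking should exceed bond making. It reasoned that C6-O8 would be strongly stretched and that C12-C3 should remain long. The forecaster inferred that the uphill character would push the transition state later, so that the forming bond should be somewhat shorter than in a very early case.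

The source of the energies and geometries is OrbMol v2 (a neural network potential). Gas-phase electronic energy is meant, measured from the minimum on the reactant side.

For the height of the step, the calculation yields a barrier of 46.0 kcal/mol. The blind guess of 39.0 kcal/mol for the barrier lay 7.0 kcal/mol too low. Beside it stands an 18.3 kcal/mol reaction energy from the first minimum to the last. The path was traced from one initial conformer.

Next come the bonds of the saddle point. The bond orders are Wiberg's, by GFN2-xTB. Around the ring, the computation gives C3-C10 with a bond order of 1.25 in the transition state, C10-C9 with a bond order of 1.47 and C9-N5 with a bond order of 1.26. The atoms next to the oxygen show O8-C4 with a bond order of 1.45 and C4-N11 with a bond order of 1.17. Between the two nitrogens stands N5-N11 with a bond order of 1.58. The allyl unit has C13-C6 with a bond order of 1.48 and C12-C13 with a bond order of 1.45. The two bonds drawn as forming and breaking show C12-C3 with a bond order of 0.36 and C6-O8 with a bond order of 0.32.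

That leaves the two lengths. The bond to the oxygen appears as C6-O8 measuring 1.44 Å at the reactant end and C6-O8 measuring 2.07 Å at the saddle. The forecast of 2.12 Å for C6-O8 proved 0.05 Å too long. The new carbon-carbon bond appears as C12-C3 measuring 1.55 Å in the path's last minimum and C12-C3 measuring 2.12 Å at the saddle point. The guess of 2.28 Å for C12-C3 turned out 0.16 Å too long. The potential aims to copy ωB97M-V in def2-TZVPD. To agree with DFT on steps of this kind, the energy of the saddle point was lowered by three tenths of a kcal/mol.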